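`C/[N:3]=[CH:9]/[C:5](C(F)F)=[CH:8]\[O:4][SiH:1](C)C`

In the reactant, Si1 carries one hydrogen and two methyl groups and is bonded to O4, N3 bears a methyl group, C9 and C8 each bear one hydrogen, and C5, which stands between them, bears a difluoromethyl group: `C/[N:3]=[CH:9]/[C:5](C(F)F)=[CH:8]\[O:4][SiH:1](C)C>>C[N:3](/[CH:9]=[C:5](/C(F)F)[CH:8]=[O:4])[SiH:1](C)C`. The step drawn here, read from left to right, is a 1,5-shift of a silyl group from oxygen to nitrogen. The left-hand molecule is an open chain that unites an imine, at N3 and C9, with a silyl enol ether, at C5, C8 and O4. The right-hand molecule, its isomer, is also an open chain, and it unites a silylated enamine, at N3, C9 and C5, with an aldehyde, at C8 and O4. Neither molecule carries a formal charge. On the product side N3-Si1 is the new bond, and O4-Si1 is gone. N3-C9 drops to a single bond and C9-C5 rises to a double bond. C5-C8 drops to a single bond and C8-O4 rises to a double bond. In the product N3 has three single bonds, to its methyl group, to C9 and to Si1. Reaction energies are differences between the reactant and the product, each at its lowest located minimum; the two levels differ in how the energy is computed, not in the structures: the geometries are those of B3LYP-D3(BJ)/def2-SVP; electronic energies in the gas phase are used throughout. This step's reaction energy reads -1.0 kcal/mol at B3LYP-D3(BJ)/def2-SVP and 0.6 kcal/mol at B3LYP-D3(BJ)/def2-TZVP; the shift is +1.6 kcal/mol; so the reaction energy changes sign with the level. Among the 38 steps counted for this class, shifts run from +1.1 kcal/mol to +2.2 kcal/mol in eight cases of ten, with a median of +1.5 kcal/mol; this step is among those counted and lies inside that span. For a further step of this class, the reaction energy at B3LYP-D3(BJ)/def2-TZVP is estimated as the one at B3LYP-D3(BJ)/def2-SVP plus 1.5 kcal/mol, give or take 0.7 kcal/mol, as far as that span reaches from the median; that margin is on the change of level alone. Worked on this step, -1.0 kcal/mol plus 1.5 kcal/mol makes 0.5 kcal/mol; the calculation at B3LYP-D3(BJ)/def2-TZVP has 0.6 kcal/mol; the two values lie 0.1 kcal/mol apart, inside the margin; if the 1.5 kcal/mol is left out, the gap comes to 1.6 kcal/mol.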